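The bonds that have to be made and broken stand in the labelled reaction `CC(C)C[C@H:2](C)[C:4](=O)[CH:7]=[N+:8]=[N-:9]>>CC(C)C[C@H:2](C)[CH:7]=[C:4]=O.[N:8]#[N:9]`: C2-C7 forms, C2-C4 and C7-N8 break. As drawn, from left to right, this step is a Wolff rearrangement. The reactant is a diazoketone and is neutral overall. Its carbonyl carbon C4 carries the oxygen, the stereocentre C2 and the diazo carbon C7. C2 bears a hydrogen, a methyl group and an isobutyl group. C7 bears a hydrogen and the diazo unit, in which C7 is doubly bonded to N8 and N8 is doubly bonded to N9, with a formal positive charge on N8 and a formal negative charge on N9. No ring is drawn on either side of the arrow, and no hydrogen changes its atom. The carbon-oxygen double bond at C4 is drawn alike on both sides. C2 is the atom that changes its carbon partner: it stands on C4 in the reactant and on C7 in the product, and it keeps its hydrogen, its methyl group and its isobutyl group. The chirality mark at C2 is the same on both sides of the arrow, with C7 standing in the drawing where C4 stood. Two products result. One is a ketene, in which C4-C7 rises to a double bond: C4 now bears two double bonds, to C7 and to the oxygen, and C7 bears C2 and its hydrogen. The other is dinitrogen, in which N8-N9 rises to a triple bond and neither nitrogen carries a formal charge. On geometries from B3LYP-D3(BJ)/def2-SVP throughout: electronic energies in the gas phase, with barriers from the reactant at its lowest located minimum. Between B3LYP-D3(BJ)/def2-SVP and B3LYP-D3(BJ)/def2-TZVP this step's barrier moves by -5.5 kcal/mol: from 42.6 kcal/mol to 37.1 kcal/mol. The class's own record, 97 steps computed alike: a median move of -5.7 kcal/mol, eight of ten from -6.3 kcal/mol to -4.9 kcal/mol: this step lies inside that span. What to allow for on a next step of this class computed alike: 0.8 kcal/mol around the barrier at B3LYP-D3(BJ)/def2-SVP with the class's median added, as in eight of ten or more of these steps. For this step too the sum came within the allowance: 36.9 kcal/mol, 0.2 kcal/mol from its barrier at B3LYP-D3(BJ)/def2-TZVP.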